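I start with what sits on the ring. The reaction on the page is `COc1ccc[c:5]([N+:3]#[C-:9])c1>>COc1ccc[c:5]([C:9]#[N:3])c1`. Six carbons make up the benzene ring, two of them substituted and four bearing hydrogen. One substituted carbon holds a methoxy group, the other is C5, and one ring carbon bearing hydrogen stands between them. Both ring neighbours of C5 bear hydrogen, so the reacting group has only hydrogen-bearing carbons next to it.

In the starting material, C5 is bonded to N3. N3 carries a formal plus charge, and C9, at the outer end of the group, carries a formal minus charge. N3 and C9 are joined by a triple bond. In the product, C5 is bonded to C9 instead, and the group is a plain cyano group with no formal charges anywhere.

Count the atoms on each side and the count is identical: nothing comes in, nothing leaves, and no reagent is drawn. This is an isomerisation, with the two-atom group attached to the ring through its other end. At C5, one bond forms and one breaks: C5-C9 forms and C5-N3 breaks. The triple bond is drawn on both sides, so I give it no change. C9 stands two bonds from C5 in the starting material, and N3 stands two bonds from C5 in the product. The methoxy group and the ring bonds are drawn identically on both sides. For a chemist, the whole step is a swap of which atom of the pair holds on to the ring. How high is the pass between these two structures?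

Each number in a solvent rests on single points at the gas-phase geometries, in electronic energy at B3LYP-D3(BJ)/def2-SVP, and is set against the gas phase; the barrier is counted from the minimum at the reactant end of the path; up to 0.5 kcal/mol counts as about the same. The calculation finds a barrier of 42.1 kcal/mol in the gas phase for this step. The methoxy group takes no part in the bond changes as drawn. The conductor-like model raises the barrier by 0.2 kcal/mol in acetonitrile and raises it by 0.1 kcal/mol in toluene: both count as about the same as in the gas phase. SMD lowers the barrier by 0.6 kcal/mol in acetonitrile and lowers it by 0.3 kcal/mol in toluene: the second counts as about the same as in the gas phase. Between the conductor-like model and SMD the barrier differs most for acetonitrile: by 0.8 kcal/mol, SMD's being the lower. The charges are IAO charges. As drawn, C5 is the ring carbon that carries the group, N3 is the nitrogen of that group and C9 is its outer carbon, and at these atoms C5-C9 forms and C5-N3 breaks. The labelled atoms bear about as much charge, whatever its sign, at the transition state as at the reactant end of the path. In every 100 steps computed alike whose labelled atoms bear about as much charge, signs aside, at the transition state, acetonitrile in the conductor-like model lowers the barrier in 48, raises it in 17 and leaves it about the same in 35: this step belongs to the 35 with about the same barrier; in SMD acetonitrile lowers this step's barrier.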